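`[H][H].N=[C:6]=[N:5]/N=N\O`

The one position that varies in this case is the group on N5, and five groups are tried there: hydroxydiazenyl (cis), prop-1-enyl (trans), 3-methylbut-2-en-2-yl, isopropenyl and 1-amino-2-methylprop-1-enyl. The partner in every member is dihydrogen, `[H][H]`. In the other reactant C6 stands between N5 and a second nitrogen, doubly bonded to each, and that second nitrogen bears one hydrogen. The hydroxydiazenyl (cis) member can serve as the example: `[H][H].N=[C:6]=[N:5]/N=N\O>>[H]/N=[CH:6]/[NH:5]/N=N\O`.

The same change runs through all five. Two bonds form, C6-Ha and N5-Hb; Hb-Ha breaks; and N5-C6 drops to a single bond. At the transition state of every member the reacting atoms N5, C6, Ha and Hb form a ring of four atoms.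

What differs sits directly on N5, one of the two atoms that take up a hydrogen. In `N=[C:6]=[N:5]/N=N\O` the atom bound to N5 is a nitrogen, the start of a nitrogen-nitrogen double bond that ends in a hydroxyl oxygen. The other four groups, in `C/C=C/[N:5]=[C:6]=N`, `C=C(C)[N:5]=[C:6]=N`, `CC(C)=C(C)[N:5]=[C:6]=N` and `CC(C)=C(N)[N:5]=[C:6]=N`, join N5 through one carbon of a carbon-carbon double bond. These four differ in what the two alkene carbons bear. In the prop-1-enyl (trans) group the attached carbon has a hydrogen and the other alkene carbon a methyl group; in the isopropenyl group the attached carbon has the methyl group and the other carbon is a methylene end. The 3-methylbut-2-en-2-yl group has a methyl group on the attached carbon and two methyl groups on the other carbon. The 1-amino-2-methylprop-1-enyl group has those two methyl groups as well, with an amino group on the attached carbon.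

Two questions stay open. How high is the barrier in each member, and which quantity at the transition state changes along with it?

For the energies, what follows is electronic energy at ωB97M-V/def2-TZVP on geometries from B3LYP-D3(BJ)/def2-SVP in the gas phase wherever nothing else is named, with each barrier counted from the complex of the two partners. Set side by side, the barrier in electronic energy above the complex of the two partners at ωB97M-V/def2-TZVP//B3LYP-D3(BJ)/def2-SVP in the gas phase for the hydroxydiazenyl (cis) member, 61.3 kcal/mol, and that for the prop-1-enyl (trans) member, 62.0 kcal/mol, are about the same. In a second pair, the barrier in electronic energy above the complex of the two partners at ωB97M-V/def2-TZVP//B3LYP-D3(BJ)/def2-SVP in the gas phase for the 1-amino-2-methylprop-1-enyl member, 64.0 kcal/mol, is higher than that for the isopropenyl member, 62.2 kcal/mol. The remaining member comes in with a barrier for the 3-methylbut-2-en-2-yl member of 63.1 kcal/mol in electronic energy above the complex of the two partners at ωB97M-V/def2-TZVP//B3LYP-D3(BJ)/def2-SVP in the gas phase. Across the five, the calculation spans a range of 2.7 kcal/mol between the lowest and the highest value of the barrier in electronic energy above the complex of the two partners at ωB97M-V/def2-TZVP//B3LYP-D3(BJ)/def2-SVP in the gas phase in the series.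

The saddle point itself comes next. By bond order is meant the Wiberg bond order in the IAO basis, at B3LYP-D3(BJ)/def2-SVP. The transition state is central in all five members. For the forming bonds of the hydroxydiazenyl (cis) member, C6-Ha stands at 42% of its change in bond order at the transition state of the hydroxydiazenyl (cis) member, and N5-Hb stands at 39% of its change in bond order. For the breaking bond, Hb-Ha stands at 62% of its change in bond order. At the transition state of the hydroxydiazenyl (cis) member, C6-Ha and N5-Hb are about equally far along, and at the transition state of the hydroxydiazenyl (cis) member, N5-Hb is less advanced than Hb-Ha. The group with the amino group on its attached carbon gives a second case: C6-Ha stands at 36% of its change in bond order at the transition state of the 1-amino-2-methylprop-1-enyl member, and N5-Hb stands at 41% of its change in bond order. N5-Hb and C6-Ha are about equally far along at the transition state of the 1-amino-2-methylprop-1-enyl member, and at the transition state of the 1-amino-2-methylprop-1-enyl member, Hb-Ha is further along than C6-Ha.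

Distances at the saddle point are the next quantity. The optimised structures have C6-Ha at 1.51 Å and N5-Hb at 1.40 Å and Hb-Ha at 1.01 Å at the transition state of the hydroxydiazenyl (cis) member, and C6-Ha at 1.53 Å and N5-Hb at 1.39 Å and Hb-Ha at 1.01 Å at the transition state of the prop-1-enyl (trans) member. Two other members show C6-Ha at 1.55 Å and N5-Hb at 1.38 Å and Hb-Ha at 1.02 Å at the transition state of the isopropenyl member, and C6-Ha at 1.58 Å and N5-Hb at 1.35 Å and Hb-Ha at 1.03 Å at the transition state of the 3-methylbut-2-en-2-yl member. The fifth has C6-Ha at 1.58 Å and N5-Hb at 1.35 Å and Hb-Ha at 1.03 Å at the transition state of the 1-amino-2-methylprop-1-enyl member.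

Does the C6-Ha distance at the transition state go along with the barrier?

Among the five members, in every pair that differs in both, the lower barrier in electronic energy above the complex of the two partners at ωB97M-V/def2-TZVP//B3LYP-D3(BJ)/def2-SVP in the gas phase goes with the shorter C6-Ha distance at the transition state; in one further pair the barrier differs though that distance does not.

And the N5-Hb distance at the transition state, does it go along with the barrier?

Among the five members, in every pair that differs in both, the lower barrier in electronic energy above the complex of the two partners at ωB97M-V/def2-TZVP//B3LYP-D3(BJ)/def2-SVP in the gas phase goes with the longer N5-Hb distance at the transition state; in one further pair the barrier differs though that distance does not.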